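`COC[c:6]1nc[cH:4][n:7][n:8]1.COC(=O)C[C:5]#[CH:3]`

Two carbon-carbon bonds have to be made here, C6-C5 and C4-C3, and two ring bonds have to break, C6-N8 and N7-C4, in going across `COC[c:6]1nc[cH:4][n:7][n:8]1.COC(=O)C[C:5]#[CH:3]>>COC[c:6]1nc[cH:4][cH:3][c:5]1CC(=O)OC.[N:7]#[N:8]`. Partner A is `COC[c:6]1nc[cH:4][n:7][n:8]1`, which bears C4, C6, N7 and N8, and partner B is `[CH:3]#[C:5]CC(=O)OC`, which bears C3 and C5. As drawn, from left to right, this step is a Diels-Alder reaction of a triazine or pyridazine with an alkyne in which dinitrogen leaves in the same kinetic step. From the saddle point the path followed at this level leads down to the aromatic ring and dinitrogen and passes the bicyclic adduct's geometry without stopping at a minimum.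

I start by looking at what sits on those atoms. Partner A is a ring of six atoms, three of them nitrogen. C6 carries the methoxymethyl group and C4 carries one hydrogen. N7 and N8 are neighbours in the ring and they leave as dinitrogen, so the new ring keeps a single nitrogen. In partner B, C5 carries the methylene group that leads to the ester, and C3 is the alkyne end with its one hydrogen. The substituted carbon of the alkyne goes to the substituted ring carbon, and the two carbons that carry hydrogen join each other.

That leaves some plain questions. How long are the new bonds at the saddle point, and are the two equal? Have the ring bonds started to stretch? Which partner gives electrons, and what does it cost to bend each one into shape?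

The optimised structure has 2.31 Å for C6-C5 and 2.10 Å for C4-C3 and 1.38 Å for C6-N8 and 1.38 Å for N7-C4 at the transition state. In partner A the ring bonds begin with a C6-N8 distance of 1.34 Å at the reactant end of the path and an N7-C4 distance of 1.33 Å. The new bonds finish with a C6-C5 distance of 1.41 Å at the product end of the path and a C4-C3 distance of 1.39 Å.

To put a figure on each bond's progress, note that by bond order is meant the Wiberg bond order in the IAO basis, by charge the IAO charge, at B3LYP-D3(BJ)/def2-SVP. The bond order of C4-C3 at the transition state, 0.37, is larger than that of C6-C5, 0.29. C6-C5 has made 21% of its change in bond order at the transition state, and C4-C3 has made 26% of its change in bond order. For the ring bonds, C6-N8 has made 14% of its change in bond order, and N7-C4 has made 16% of its change in bond order. At the transition state, N7-C4 and C6-N8 are about equally far along. On average the four forming and breaking bonds stand at 19% of their change in bond order at the transition state, and this is an early transition state. As for the sequence, along the path C6-C5 changes before C6-N8, and along the path N7-C4 lags behind C4-C3. The path runs in two stages through a single transition state, with no minimum between them.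

Now the electrons. The gap from the HOMO of partner A to the LUMO of partner B at B3LYP-D3(BJ)/def2-SVP, 6.6 eV, is larger than the gap from the HOMO of partner B to the LUMO of partner A at B3LYP-D3(BJ)/def2-SVP, 5.2 eV. At the alkyne end the calculation has -0.25 e on C3 at the reactant end of the path and then -0.18 e on C3 at the transition state.

For the energies, unless the sentence names something else, read every energy as free energy (harmonic, 1 atm) at ωB97M-V/def2-TZVP on geometries from B3LYP-D3(BJ)/def2-SVP in the gas phase and every barrier as measured from the separated molecules. Pulling the two molecules into their saddle-point shapes costs energy, and the bill differs between them. The electronic distortion energy of partner A at B3LYP-D3(BJ)/def2-SVP in the gas phase, 20.7 kcal/mol, is larger than that of partner B, 13.6 kcal/mol. The pull between the bent partners comes as an electronic interaction energy of -18.2 kcal/mol between the two distorted partners at the transition state at B3LYP-D3(BJ)/def2-SVP in the gas phase.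

How high is the climb from the separated molecules? The calculation gives a barrier of 36.8 kcal/mol in free energy (harmonic, 1 atm) above the separated molecules at ωB97M-V/def2-TZVP//B3LYP-D3(BJ)/def2-SVP in the gas phase. Where does the step end? It closes with a reaction energy that comes to -98.4 kcal/mol in free energy (harmonic, 1 atm) between the separate, relaxed molecules of the two sides at ωB97M-V/def2-TZVP//B3LYP-D3(BJ)/def2-SVP in the gas phase.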